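Start with what the forecaster could see, and what it could not. It had the structures in front of it, the bonds that change, the level and the medium, and every number of the calculation was hidden from it. You see the same drawing: `C/[N+:2]([CH2-:5])=[CH:8]/[C:1](C)=O.CS[C:7]#[C:3]C>>CS[C:7]1=[C:3](C)[C@@H:8]([C:1](C)=O)[N:2](C)[CH2:5]1`. The step drawn here, read from left to right, is a 1,3-dipolar cycloaddition of an azomethine ylide to an alkyne. Partner A is `[CH2-:5]/[N+:2](C)=[CH:8]\[C:1](C)=O`, which bears C1, N2, C5 and C8, and partner B is `C[C:3]#[C:7]SC`, which bears C3 and C7.

Read the drawing with me. What do you find on partner A? N2 carries a methyl group and a positive formal charge, C5 is a methylene end with a negative formal charge, and C8 is doubly bonded to N2 and bears the acetyl group, whose carbonyl carbon is C1. And on partner B? C3 carries a methyl group, C7 carries a sulfur with its own methyl group, and a triple bond joins the two. Which bonds must form? C8-C3 and C5-C7 form, C3-C7 goes from a triple to a double bond, and N2-C8 goes from a double to a single bond. Look at the product on the right: its ring has five members.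

The forecaster reasoned that the two new bonds would form in a single step. It thought that the bond from the bare methylene end C5 to C7 would form with ease and would be the shorter one. It reasoned that C8-C3 would trail because it would join two substituted carbons. The forecaster guessed a length for each of these bonds. The forecaster thought that partner A would stay close to planar and that partner B would bend only a little, so it expected a central transition state. It assumed that partner A would be a reactive dipole and that partner B would lack an activating group, and it inferred a figure for the barrier above the complex from these points.

Now to the calculation, and to the geometry. The path runs in one stage. How far apart do the reacting carbons stand at the saddle point? The optimised structure has C8-C3 measuring 2.51 Å at the transition state. The forecast of 2.45 Å for C8-C3 turned out 0.06 Å too short, which counts as a hit. The other pair of carbons shows C5-C7 measuring 2.32 Å. The forecast of 2.20 Å for C5-C7 turned out 0.12 Å too short, which counts as a hit. What do these bonds reach in the product? The finished ring has C8-C3 measuring 1.52 Å at the product end of the path and C5-C7 measuring 1.51 Å.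

For the look of the transition state you need a measure of bonding as well: the bond orders are of Wiberg's kind, in the IAO basis and the charges are IAO charges, at B3LYP-D3(BJ)/def2-SVP. The saddle point carries C8-C3 with a bond order of 0.20 at the transition state and C5-C7 with a bond order of 0.26. C8-C3 stands at 20% of its change in bond order and C5-C7 stands at 26% of its change in bond order. On average the two forming bonds stand at 23% of their change in bond order, with a synchronicity of 0.88 at the transition state. The blind forecast that the transition state would be central does not hold: the transition state is early.

What of the bonds already present in the partners? The same structure has C3-C7 with a bond order of 2.43 at the transition state, C8-C1 with a bond order of 1.16 and C5-N2 with a bond order of 1.40. Which frontier orbitals face each other across the smaller gap? The gap from the HOMO of partner A to the LUMO of partner B at B3LYP-D3(BJ)/def2-SVP, 5.4 eV, is larger than the gap from the HOMO of partner B to the LUMO of partner A at B3LYP-D3(BJ)/def2-SVP, 4.5 eV. And does charge pass between the partners? Partner A has given up 0.11 e of charge at the transition state, and partner B has taken up 0.11 e of charge at the transition state.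

Now the energies. The level is ωB97M-V/def2-TZVP//B3LYP-D3(BJ)/def2-SVP in the gas phase, the energies are given in electronic energy and a barrier is counted from the complex of the two partners, unless something else is named. Pulling each partner into its saddle-point shape has a price, and the electronic distortion energy of partner B at B3LYP-D3(BJ)/def2-SVP in the gas phase, 10.5 kcal/mol, is larger than that of partner A, 8.3 kcal/mol. Against that price stands an electronic interaction energy of -16.8 kcal/mol between the two distorted partners at the transition state at B3LYP-D3(BJ)/def2-SVP in the gas phase. The calculation credits the whole step with a reaction energy that comes to -64.6 kcal/mol in electronic energy between the minima at the two ends of the path at ωB97M-V/def2-TZVP//B3LYP-D3(BJ)/def2-SVP in the gas phase. How high is the climb to the saddle point? Keeping the structures of the saddle point and of the minima on both sides as B3LYP-D3(BJ)/def2-SVP gave them, the barrier in electronic energy above the complex of the two partners in the gas phase is 11.6 kcal/mol at B3LYP-D3(BJ)/def2-SVP, 10.8 kcal/mol at M06-2X/6-31G(d), 12.8 kcal/mol at M06-2X/def2-TZVP, 10.4 kcal/mol at PBE0-D3(BJ)/def2-TZVP and 12.3 kcal/mol at ωB97M-V/def2-TZVP. The blind forecast of 14.0 kcal/mol for the barrier in electronic energy above the complex of the two partners at ωB97M-V/def2-TZVP//B3LYP-D3(BJ)/def2-SVP in the gas phase turned out 1.7 kcal/mol too high, which counts as a hit.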